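In `CC[N+:7](=[CH2:5])[O-:9].C/[N:8]=[CH:2]/CC(F)(F)F>>CC[N:7]1[CH2:5][C@@H:2](CC(F)(F)F)[N:8](C)[O:9]1` the bonds to be made are C5-C2 and O9-N8, while C5-N7 and C2-N8 each drop to a single bond. The step drawn here, read from left to right, is a 1,3-dipolar cycloaddition of a nitrone to an imine. This way round is one of two ways in which these two partners could add; calculation alone does not settle which way such partners take in an experiment. The nitrone, `CC[N+:7](=[CH2:5])[O-:9]`, has its reacting carbon C5 as a methylene end, joined by a double bond to N7. N7 carries the positive formal charge and an ethyl group, and it is also bonded to O9, which carries the negative formal charge. The imine, `C/[N:8]=[CH:2]/CC(F)(F)F`, has a double bond between C2 and N8. N8 bears a methyl group. C2 bears one hydrogen and a methylene group that carries a trifluoromethyl group. The product, `CC[N:7]1[CH2:5][C@@H:2](CC(F)(F)F)[N:8](C)[O:9]1`, is a saturated ring of five atoms, running N7, C5, C2, N8, O9, and both formal charges are gone. O9 now stands between two nitrogens, N7 and N8, and C5 stands between N7 and C2. C2 is now a stereocentre. Counted from the separated molecules: electronic energies, gas phase, geometries from B3LYP-D3(BJ)/def2-SVP throughout. At M06-2X/def2-TZVP this step's barrier is 23.3 kcal/mol, at ωB97M-V/def2-TZVP 21.8 kcal/mol: a move by -1.5 kcal/mol. Among the 65 steps of its class computed alike the median move is -0.7 kcal/mol; between -1.1 kcal/mol and -0.3 kcal/mol lie eight of ten: this step lies under the lower end of that span. Take what M06-2X/def2-TZVP gives for the barrier of a next step computed alike, add the class's median, and the result estimates the ωB97M-V/def2-TZVP barrier within an allowance of 0.4 kcal/mol: eight of ten or more of the counted steps lay inside. Left as they are, this step's two barriers are 1.5 kcal/mol apart; after the median is added the sum, 22.6 kcal/mol, stands 0.8 kcal/mol away, outside the allowance. None of the 65 steps counted is this step.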